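`CCC(=O)[C:1]1=[CH:7][S:8][C:4](C)(C)[CH:3]=[CH:9]1>>CCC(=O)/[C:1]([CH:7]=[S:8])=[CH:9]/[CH:3]=[C:4](C)C`

`CC[C:1]1=[CH:7][S:8][C:4](C)(C)[CH:3]=[CH:9]1>>CC/[C:1]([CH:7]=[S:8])=[CH:9]/[CH:3]=[C:4](C)C`

The two reactions shown share their class: either one, taken from left to right as drawn, is a six-electron ring opening of a 2H-thiopyran, in which the bond from sulfur to the saturated ring carbon breaks, to an open-chain thiocarbonyl compound with a cis middle double bond.

The single change between the two structures is the group on C1: the propanoyl member carries a propanoyl group there, bonded through its carbonyl carbon, and the ethyl member carries an ethyl group, bonded through its methylene carbon. On the left-hand side of either reaction stands a six-membered ring of C1, C7, S8, C4, C3 and C9, with S8 as its one heteroatom. On the right-hand side stands an open chain with the atom sequence S8, C7, C1, C9, C3, C4, and no ring remains. The S8-C4 bond is lost. S8-C7, C4-C3 and C9-C1 each rise to a double bond, and C1-C7 and C3-C9 each drop to a single bond. The changed group sits directly on C1 on both sides, and C1 is itself an atom whose bonds change: a ring atom on the left-hand side, a chain atom on the right-hand side. The broken bond lies further off from the group: S8 stands two bonds away from C1 through C7, and C4 stands three bonds away from C1 through C9 and C3.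

The reaction energies compared are electronic ones, for the gas phase; for both members the reaction energy is taken between the reactant and the product, each at its lowest located minimum, right-hand side less left-hand side; lower means further towards the negative; at 1.0 kcal/mol or less apart, two reaction energies are too close to call; reactants and products keep the structures optimised at B3LYP-D3(BJ)/def2-SVP, at whichever level their energy is computed. The propanoyl member's reaction energy at B3LYP-D3(BJ)/def2-SVP amounts to 15.3 kcal/mol, the ethyl member's to 10.5 kcal/mol; the ethyl member's reaction energy is the lower of the two, by 4.8 kcal/mol. At B3LYP-D3(BJ)/def2-TZVP the reaction energy of the propanoyl member is 15.7 kcal/mol and that of the ethyl member 10.3 kcal/mol; the two differ by 5.4 kcal/mol, with the ethyl member the lower. The difference, the ethyl member's reaction energy less the propanoyl member's, is what a formal exchange would cost or give: the ethyl member's reaction forwards together with the propanoyl member's backwards. On going from B3LYP-D3(BJ)/def2-SVP to B3LYP-D3(BJ)/def2-TZVP the reaction energy of the propanoyl member shifts by +0.4 kcal/mol, the one of the ethyl member by -0.2 kcal/mol; the difference reads -4.8 kcal/mol at B3LYP-D3(BJ)/def2-SVP and -5.4 kcal/mol at B3LYP-D3(BJ)/def2-TZVP and so changes by 0.6 kcal/mol. For this class the count runs over 263 pairs, which draw on 242 reactions: 0.4 kcal/mol is the median size of a difference's change, 0.6 kcal/mol that of a reaction energy's shift; in eight pairs out of ten the change is 0.7 kcal/mol or less; for the 222 pairs that can be ranked at B3LYP-D3(BJ)/def2-SVP, the ranking at B3LYP-D3(BJ)/def2-TZVP is the same in 216, reversed in none and too close to call in 6; this pair is part of that count. For one more pair from the class, the difference at B3LYP-D3(BJ)/def2-SVP is kept as the estimate at B3LYP-D3(BJ)/def2-TZVP, with 0.7 kcal/mol either way covering eight cases out of ten; of the 222 ranked pairs the ranking survives in 216; single reaction energies are shifted more, but less than twice as much: 0.6 kcal/mol against 0.4 kcal/mol in the median; whether either level is right in itself, these counts do not say. In this pair the difference changes by 0.6 kcal/mol, within the rule's 0.7 kcal/mol; and the ethyl member keeps the lower reaction energy from B3LYP-D3(BJ)/def2-SVP to B3LYP-D3(BJ)/def2-TZVP.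

How often such an estimate holds was counted on some computed cases of the class; for further cases it may hold less often.

The reaction energies are better taken from ωB97M-V/def2-TZVP, which on the same geometries gives +22.1 kcal/mol for the propanoyl member and +17.5 kcal/mol for the ethyl member.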